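The bonds to be made and broken are read off `COC[C:3]1=[N:5][C@H:7](C)[CH2:9]1>>COC[C:3](/[N:5]=[CH:7]/C)=[CH2:9]`: C9-C7 breaks, C9-C3 rises to a double bond, N5-C7 rises to a double bond, and C3-N5 drops to a single bond. In the drawn reactant, C3, N5, C7 and C9 form a four-membered ring, with the methoxymethyl group on C3 and the methyl group on C7. Both groups stay on those atoms. The product is an open chain in which C9-C3 and N5-C7 are the two double bonds and C3-N5 is the single bond between them. Reactant and product are isomers: no atom enters or leaves. As drawn, from left to right, this step is a four-electron ring opening of a 1-azetine.

The saddle point of this step and the minima on both sides were optimised at B3LYP-D3(BJ)/def2-SVP; every other level named below is a single point on those geometries. The level is B3LYP-D3(BJ)/def2-SVP in the gas phase and the energies are given in electronic energy, unless something else is named; a barrier is counted from the reactant at its lowest located minimum. Two questions are open. How high is the barrier at the level of the geometry, and what is the energy of the whole change? And how far do these two numbers differ at the other levels, taken one functional after another and one basis set after another?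

The step has a barrier of 31.6 kcal/mol in electronic energy above the reactant at its lowest located minimum at B3LYP-D3(BJ)/def2-SVP in the gas phase. For the whole change from ring to open chain, the calculation gives a -7.1 kcal/mol reaction energy in electronic energy between the separate, relaxed molecules of the two sides at B3LYP-D3(BJ)/def2-SVP in the gas phase.

What becomes of these numbers when the functional is kept and the basis set is exchanged? The single points then give a barrier of 32.5 kcal/mol in electronic energy above the reactant at its lowest located minimum at B3LYP-D3(BJ)/6-31G(d)//B3LYP-D3(BJ)/def2-SVP in the gas phase. For the whole change they give a -5.7 kcal/mol reaction energy in electronic energy between the separate, relaxed molecules of the two sides at B3LYP-D3(BJ)/6-31G(d)//B3LYP-D3(BJ)/def2-SVP in the gas phase. Set against B3LYP-D3(BJ)/def2-SVP, B3LYP-D3(BJ)/6-31G(d)//B3LYP-D3(BJ)/def2-SVP moves the barrier, counted from the reactant at its lowest located minimum, by 0.9 kcal/mol, which counts as about the same, both in electronic energy in the gas phase.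

A different functional enters next. The saddle point then stands at a barrier of 34.4 kcal/mol in electronic energy above the reactant at its lowest located minimum at M06-2X/6-311+G(d,p)//B3LYP-D3(BJ)/def2-SVP in the gas phase. The whole change comes to a -3.9 kcal/mol reaction energy in electronic energy between the separate, relaxed molecules of the two sides at M06-2X/6-311+G(d,p)//B3LYP-D3(BJ)/def2-SVP in the gas phase. Set against B3LYP-D3(BJ)/def2-SVP, M06-2X/6-311+G(d,p)//B3LYP-D3(BJ)/def2-SVP raises the barrier, counted from the reactant at its lowest located minimum, by 2.8 kcal/mol, both in electronic energy in the gas phase.

What do the numbers come to when that functional is kept and the basis set is exchanged for the one met a moment ago? The single points return a barrier of 36.0 kcal/mol in electronic energy above the reactant at its lowest located minimum at M06-2X/6-31G(d)//B3LYP-D3(BJ)/def2-SVP in the gas phase. For the whole change they return a -3.0 kcal/mol reaction energy in electronic energy between the separate, relaxed molecules of the two sides at M06-2X/6-31G(d)//B3LYP-D3(BJ)/def2-SVP in the gas phase. Set against B3LYP-D3(BJ)/def2-SVP, M06-2X/6-31G(d)//B3LYP-D3(BJ)/def2-SVP raises the barrier, counted from the reactant at its lowest located minimum, by 4.5 kcal/mol, both in electronic energy in the gas phase.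

A third functional remains, paired with the basis set of the first numbers above. What does the saddle point come to there? The single points yield a barrier of 36.6 kcal/mol in electronic energy above the reactant at its lowest located minimum at ωB97X-D/def2-SVP//B3LYP-D3(BJ)/def2-SVP in the gas phase. The whole change comes out as a -1.7 kcal/mol reaction energy in electronic energy between the separate, relaxed molecules of the two sides at ωB97X-D/def2-SVP//B3LYP-D3(BJ)/def2-SVP in the gas phase. Set against B3LYP-D3(BJ)/def2-SVP, ωB97X-D/def2-SVP//B3LYP-D3(BJ)/def2-SVP raises the barrier, counted from the reactant at its lowest located minimum, by 5.0 kcal/mol, both in electronic energy in the gas phase.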